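Which groups sit on the reacting atoms? The step as drawn is `C[C@H:2]1[O:9][C:8](=O)[CH2:1][CH:3]=[C:7]1c1cccc(C#N)c1>>C/[CH:2]=[C:7](\c1cccc(C#N)c1)[CH:3]=[CH2:1].O=[C:8]=[O:9]`. C2 carries a methyl group and one hydrogen, and it is bonded to O9 and to C7. C7 carries the aryl ring, whose cyano group stands at the meta position, and it is doubly bonded to C3. C3 carries one hydrogen. C1 is a methylene group between C3 and C8, and C8 is a carbonyl carbon bonded to O9.

What ring do these atoms make? The ring is six-membered and runs from C2 through O9, C8, C1, C3 and C7 back to C2. O9 and C8 make it a cyclic ester, and C3-C7 is the one carbon-carbon double bond in the ring. C2 is a stereocentre as drawn.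

Which bonds have to break? Two ring bonds break, C1-C8 and C2-O9. That frees C8 and O9, and with the carbonyl oxygen on C8 they leave as carbon dioxide, `O=[C:8]=[O:9]`. O9-C8 rises to a double bond. The carbonyl oxygen stays doubly bonded to C8 and becomes the second oxygen of the small product.

What is left of the ring? C1, C3, C7 and C2 stay linked in that order and make up the diene `[CH2:1]=[CH:3]/[C:7](=[CH:2]/C)c1cccc(C#N)c1`. C1-C3 rises to a double bond, C7-C2 rises to a double bond, and C3-C7 drops to a single bond. C1 is now the methylene end of the diene, and C2 is an alkene carbon, with its stereocentre gone.

Does anything else change? The methyl group stays on C2 and the aryl ring stays on C7, with its cyano group untouched. No hydrogen changes its atom: C1 keeps two, and C2 and C3 keep one each. One ring opens, and two molecules come out of one.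

Energies are electronic, at B3LYP-D3(BJ)/def2-SVP; the barrier is counted from the minimum at the reactant end of the path; each number in a solvent rests on single points at the gas-phase geometries and is set against the gas phase; 0.5 kcal/mol or less counts as about the same.

The calculation gives the step a barrier of 37.0 kcal/mol in the gas phase.

The conductor-like model lowers the barrier by 2.1 kcal/mol in acetonitrile and lowers it by 1.0 kcal/mol in toluene.

SMD lowers the barrier by 1.6 kcal/mol in acetonitrile and lowers it by 0.7 kcal/mol in toluene.

Which of the two continuum models is used, the conductor-like one or SMD, moves the barrier by no more than 0.5 kcal/mol for either solvent.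

Charges are IAO charges.

The labelled atoms are the ring atoms of the reactant as drawn, C1, C2, C3, C7, C8 and O9: C1-C8 and C2-O9 break, O9-C8, C1-C3 and C7-C2 rise to double bonds, and C3-C7 drops to a single bond.

Signs aside, the labelled atoms bear about as much charge at the transition state as at the reactant end of the path.

Of every 100 steps computed alike whose labelled atoms bear about as much charge, signs aside, at the transition state, acetonitrile in the conductor-like model lowers the barrier in 46, leaves it about the same in 36 and raises it in 18: this step is one of the 46 with the lower barrier; in SMD acetonitrile lowers this step's barrier.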